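`CC1(C)CCC[C@@]2(C)[C@H]1CCC([C@@H]2[CH2:4][C:5](=[O:2])[NH:3][c:1]1cnccn1)=C`

We begin at the board with the rings: a decalin, a fused pair of carbon rings sharing a bond, bearing a gem-dimethyl carbon, an angular methyl group and an exocyclic methylene. From the ring carbon beside that exocyclic methylene a chain leaves through C4, reaches the carbonyl carbon C5 with its oxygen O2, and passes on to N3, which carries H3 and the pyrazine ring through C1. Here is our pyrazinyl amide: `CC1(C)CCC[C@@]2(C)[C@H]1CCC([C@@H]2[CH2:4][C:5](=[O:2])[NH:3][c:1]1cnccn1)=C`

The moving part we read off it is C5-N3. What happens here is a turn about the bond from carbon to nitrogen of an N-aryl amide. The side of O2 is held by H3 in the form it leaves and by C1 in the form it reaches. Those are the two forms we want side by side on the board. A neural network potential named OrbMol v2 yielded both energies and geometries.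

The forecaster saw the kind of step, the drawing and a short note on the start, and no number. It judged the start the less favoured amide geometry, for the pyrazine ring sat away from the oxygen, was pushed toward C4 and its bulky bicyclic substituent, and probably twisted out of the amide plane, losing conjugation. In the end geometry it laid the ring flat on the oxygen side, with an ortho ring hydrogen in weak contact with O2, the ring nitrogen away from the carbonyl oxygen, and the alkyl side free of the ring. It therefore called the motion downhill, and by more than a plain anilide would give, on account of the heteroaryl electrostatics. For the barrier it reasoned that rotation broke the delocalisation of the nitrogen lone pair into the carbonyl, and that the electron-poor pyrazine already competed for that lone pair, leaving the amide resonance weaker than in an alkyl amide. It then took the downhill amount off the barrier from the stable form, as the motion set out from the higher one. At the saddle it pictured the nitrogen pyramidalising, its lone pair no longer feeding the carbonyl, and C5-N3 stretching toward a single bond.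

Now we turn to what the calculation gives us. The measure is gas-phase electronic energy, from the starting form, unless said otherwise. The first entry on our board is an 11.9 kcal/mol barrier in electronic energy. The path was traced from a single starting conformer. The forecast of 12.0 kcal/mol for the barrier in electronic energy was 0.1 kcal/mol too high. Underneath we write a free energy barrier of 11.5 kcal/mol at 298 K and one atmosphere (low modes treated after Grimme). Beside that entry stands a return barrier of 16.0 kcal/mol in electronic energy. The second minimum sits 4.1 kcal/mol below the first in electronic energy, and in free energy at 298 K the end lies at -4.0 kcal/mol against the start. The forecast of -6.0 kcal/mol for the end minus the start in electronic energy came out 1.9 kcal/mol too low. OrbMol v2 imitates ωB97M-V/def2-TZVPD.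

Next we follow the atoms through the turn. The torsion angle O2-C5-N3-H3 reads 79° at the saddle, against about 5° in the form it leaves and about 180° in the form it reaches. The torsion O2-C5-N3-C1 runs from about -175° through -56° at the transition state to about 0°. At the saddle point H3 and C1 straddle the carbonyl plane and lean toward O2. The group joined through N3-C1 turns as well. What does the nitrogen do on the way through? The angle sum at N3 goes from 360° in the form it leaves to about 345° at the saddle point and to 360° in the form it reaches. C5-N3 is 1.39 Å in the form it leaves, 1.46 Å at the saddle and 1.37 Å in the form it reaches. On the axis at the transition state the forecaster named 1.43 Å, which is 0.03 Å too short. What of the carbonyl and the methylene on its other side? C5-O2 measures 1.20 Å at the saddle, against 1.21 Å in the form it leaves and 1.21 Å in the form it reaches, and C5-C4 is 1.51 Å in the form it leaves, 1.50 Å at the saddle point and 1.52 Å in the form it reaches. One last note goes in the corner of the board. Only one of the two ways over the top was calculated.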